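Start with what you can read off the board. In the fluoro member the diene is `F[C:8]([CH:5]=[CH2:9])=[CH2:4]`: a fluorine sits on C8, C8 is double-bonded to C4 and single-bonded to C5, and C5 is double-bonded to C9. Its partner is the imine `C/[N:2]=[CH:3]/C1OCCO1`, with a methyl group on N2 and a five-membered ring with two oxygens on C3.

What happens to them? The drawing says `F[C:8]([CH:5]=[CH2:9])=[CH2:4].C/[N:2]=[CH:3]/C1OCCO1>>C[N:2]1[CH2:4][C:8](F)=[CH:5][CH2:9][C@@H:3]1C1OCCO1`. Two bonds form, C9-C3 and C4-N2, and a new ring of six atoms closes. C5-C8 rises to a double bond, and C8-C4, C9-C5 and C3-N2 each drop to a single bond.

What do we change? Swap the fluorine on C8 for bromine and you have the bromo member, `[CH2:9]=[CH:5][C:8](=[CH2:4])Br`. The one change sits on C8, an atom that takes part in neither forming bond but stands right next to C4, which does.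

What would you predict from the structures alone? The forecaster reasoned that the imine would be the electron-poor partner and that the barrier would hang on how readily the diene gives up electron density. It reasoned that fluorine would leave the diene somewhat less nucleophilic. It thought that bromine would keep the diene softer and add weak attractive contacts with the imine. The forecaster expected the bromo member to have the lower barrier. The forecaster judged that the gap would stay limited with the halogen on a spectator carbon.

Here the level is ωB97M-V/def2-TZVP//B3LYP-D3(BJ)/def2-SVP in the gas phase, energies are told in electronic energy and a barrier is measured from the separated molecules, save where something else is named. The blind forecast that the bromo member would have the lower barrier holds: the barrier in electronic energy above the separated molecules at ωB97M-V/def2-TZVP//B3LYP-D3(BJ)/def2-SVP in the gas phase for the bromo member, 25.0 kcal/mol, is lower than that for the fluoro member, 27.8 kcal/mol. On the size of the gap, the blind forecast of 1.3 kcal/mol for the gap by which the bromo member would lie below the other, both barriers taken in electronic energy above the separated molecules at ωB97M-V/def2-TZVP//B3LYP-D3(BJ)/def2-SVP in the gas phase, came out 1.5 kcal/mol too small, which counts as a hit.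

Going from one member to the other, what do you have? The barrier in electronic energy above the separated molecules at ωB97M-V/def2-TZVP//B3LYP-D3(BJ)/def2-SVP in the gas phase of the fluoro member lies 2.8 kcal/mol above that of the bromo member.

Now look at the two transition states, where the reacting atoms form a ring of six atoms in an endo arrangement. For what comes next, the bond orders are of Wiberg's kind, in the IAO basis and the charges are IAO charges, at B3LYP-D3(BJ)/def2-SVP. Where does each member stand on its path? The transition state is early in both members.

Take C4-N2 now, the bond at the neighbour of C8. Here the two members are about the same in the C4-N2 distance, the charge on C9, the charge on C3 and the charge on N2, all at the transition state.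

And C9-C3, at the other end of the diene? C9-C3 at the transition state of the fluoro member, 2.12 Å, is shorter than that bond at the transition state of the bromo member, 2.16 Å. At the transition state of the bromo member, C9-C3 and C4-N2 are about equally far along, and the optimised structure has 2.16 Å for C9-C3 and 2.14 Å for C4-N2 at the transition state of the bromo member.

Where does the step end? The reaction energy in electronic energy between the separate, relaxed molecules of the two sides at ωB97M-V/def2-TZVP//B3LYP-D3(BJ)/def2-SVP in the gas phase for the fluoro member, -34.8 kcal/mol, is higher than that for the bromo member, -37.2 kcal/mol.

Return now to C4, the reacting atom beside the change. The charge on C4 at the transition state of the fluoro member, -0.24 e, is more negative than that at the transition state of the bromo member, -0.20 e.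

Which way does the barrier go with the charge on C4 in this pair?

In this pair the lower barrier in electronic energy above the separated molecules at ωB97M-V/def2-TZVP//B3LYP-D3(BJ)/def2-SVP in the gas phase goes with the less negative charge on C4 at the transition state.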